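In `[Cl:2][C:9][Cl:3].CC[C:6]#[C:7]c1ccccc1OC>>CC[C:6]1=[C:7](c2ccccc2OC)[C@:9]1([Cl:2])[Cl:3]`, the bonds to be made are C9-C6 and C9-C7, and no bond is drawn as breaking. The step drawn here, read from left to right, is an addition of a singlet carbene to an alkyne (a cyclopropene forms).

What are the molecules on the left? The carbene is `[Cl:2][C:9][Cl:3]`. Its carbon, C9, carries the two chlorine atoms Cl2 and Cl3 and is drawn with no other substituent. Its partner is `CC[C:6]#[C:7]c1ccccc1OC`, an alkyne whose triple bond joins C6 and C7.

What sits at the two alkyne carbons? C6 bears an ethyl group, attached through its methylene end. C7 bears a benzene ring. That ring carries a methoxy group on the carbon next to the one bonded to C7. Neither C6 nor C7 carries a hydrogen atom on either side of the drawing.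

What stands on the right? The left side has two molecules and the right side has one, `CC[C:6]1=[C:7](c2ccccc2OC)[C:9]1([Cl:2])[Cl:3]`. This product holds a three-membered ring. The members of that ring are C6, C7 and C9. C6-C7 is drawn there as a double bond, where the alkyne has a triple bond.

What does C9 carry in the product? C9 has four bonds, to C6, C7, Cl2 and Cl3. Both chlorine atoms are bonded to C9 alone, and neither is bonded to C6 or C7.

The energies are electronic, in the gas phase; the geometries come from B3LYP-D3(BJ)/def2-SVP and stay the same at both levels; each reaction energy is taken between the separate, relaxed molecules of the two sides.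

This step's reaction energy is -70.2 kcal/mol at B3LYP/def2-SVP and -78.0 kcal/mol at B3LYP-D3(BJ)/def2-SVP, a shift of -7.8 kcal/mol.

Over 239 counted steps of this class, the shift has its median at -4.7 kcal/mol; -7.8 kcal/mol to -3.3 kcal/mol holds eight of ten; among those counted, this step lies at the lower end of that span.

Given a further step of the class, the estimate of the reaction energy at B3LYP-D3(BJ)/def2-SVP is the value at B3LYP/def2-SVP less 4.7 kcal/mol, give or take 3.1 kcal/mol, as far as that span reaches from the median; such a margin covers the move from one level to the other and says nothing of the error left at the second.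

Applied to this step, the rule turns -70.2 kcal/mol into -74.9 kcal/mol (less 4.7 kcal/mol), where B3LYP-D3(BJ)/def2-SVP gives -78.0 kcal/mol, a gap of 3.1 kcal/mol, inside the margin.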